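`C[S:7]C.C[CH2:8][Cl:9]`

Sulfur S7 carries two methyl groups. Carbon C8 is a methylene carbon with one methyl group and the chlorine Cl9 on it. The reaction as drawn is `C[S:7]C.C[CH2:8][Cl:9]>>C[S+:7](C)[CH2:8]C.[Cl-:9]`. As drawn, from left to right, this step is a bimolecular alkylation of a sulfide by an alkyl halide to a sulfonium salt. One bond forms, S7-C8, and one breaks, C8-Cl9. Two neutral molecules go in, and a sulfonium cation and a chloride anion come out.

The forecaster reasoned that a soft and polarisable sulfur should attack a saturated carbon reasonably well. It reasoned that the extra carbon on C8 would hinder attack from the back and raise the barrier. The forecaster judged chloride an adequate leaving group. The forecaster expected a barrier characteristic of a neutral sulfide displacing chloride from a primary alkyl chloride in a polar continuum. The forecaster reasoned that the penalty for making ions from neutral molecules would be roughly cancelled by the continuum's solvation of the two ions. It expected a step close to thermoneutral and slightly downhill.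

How high is the barrier? Unless something else is named, an energy here is an electronic energy at ωB97M-V/def2-TZVP on geometries from B3LYP-D3(BJ)/ma-def2-SVP (with p functions on hydrogen) in a conductor-like polarizable continuum model of acetonitrile, and a barrier is counted from the separated molecules; the geometries were optimised in that medium too. Read that way, the climb from the two molecules is a barrier of 22.1 kcal/mol in electronic energy above the separated molecules at ωB97M-V/def2-TZVP//B3LYP-D3(BJ)/ma-def2-SVP (with p functions on hydrogen) in a conductor-like polarizable continuum model of acetonitrile. The blind forecast of 27.0 kcal/mol for the barrier in electronic energy above the separated molecules at ωB97M-V/def2-TZVP//B3LYP-D3(BJ)/ma-def2-SVP (with p functions on hydrogen) in a conductor-like polarizable continuum model of acetonitrile lies 4.9 kcal/mol over the calculated value.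

A synthetic chemist seldom stops at the bare electronic figure. With zero-point energy included, the calculation has a barrier of 22.0 kcal/mol in electronic energy with zero-point energy above the separated molecules at ωB97M-V/def2-TZVP//B3LYP-D3(BJ)/ma-def2-SVP (with p functions on hydrogen) in a conductor-like polarizable continuum model of acetonitrile. Enthalpy comes next, with a barrier of 22.3 kcal/mol in enthalpy above the separated molecules at ωB97M-V/def2-TZVP//B3LYP-D3(BJ)/ma-def2-SVP (with p functions on hydrogen) in a conductor-like polarizable continuum model of acetonitrile. The harmonic free energy gives a barrier of 31.6 kcal/mol in free energy (harmonic, 1 atm) above the separated molecules at ωB97M-V/def2-TZVP//B3LYP-D3(BJ)/ma-def2-SVP (with p functions on hydrogen) in a conductor-like polarizable continuum model of acetonitrile.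

The treatment of low modes after Grimme gives each vibration an entropy between that of a harmonic oscillator and that of a free rotor, closer to the rotor the softer the vibration, and it leaves zero-point energy and enthalpy harmonic. That treatment brings a barrier of 32.5 kcal/mol in free energy (low modes after Grimme, 1 atm) above the separated molecules at ωB97M-V/def2-TZVP//B3LYP-D3(BJ)/ma-def2-SVP (with p functions on hydrogen) in a conductor-like polarizable continuum model of acetonitrile. With the standard state moved, the harmonic route gives a barrier of 29.7 kcal/mol in free energy (harmonic, 1 M) above the separated molecules at ωB97M-V/def2-TZVP//B3LYP-D3(BJ)/ma-def2-SVP (with p functions on hydrogen) in a conductor-like polarizable continuum model of acetonitrile. The low-mode route on that standard state arrives at a barrier of 30.6 kcal/mol in free energy (low modes after Grimme, 1 M) above the separated molecules at ωB97M-V/def2-TZVP//B3LYP-D3(BJ)/ma-def2-SVP (with p functions on hydrogen) in a conductor-like polarizable continuum model of acetonitrile.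

Up to here every count has begun at the separated molecules. The other starting point is the complex of the two partners, the minimum at the reactant end of the path. From there the calculation has a barrier of 24.2 kcal/mol in electronic energy above the complex of the two partners at ωB97M-V/def2-TZVP//B3LYP-D3(BJ)/ma-def2-SVP (with p functions on hydrogen) in a conductor-like polarizable continuum model of acetonitrile. In free energy that zero gives a barrier of 24.2 kcal/mol in free energy (low modes after Grimme, 1 M) above the complex of the two partners at ωB97M-V/def2-TZVP//B3LYP-D3(BJ)/ma-def2-SVP (with p functions on hydrogen) in a conductor-like polarizable continuum model of acetonitrile. Counted from the complex of the two partners the barrier in electronic energy at B3LYP-D3(BJ)/ma-def2-SVP (with p functions on hydrogen) in a conductor-like polarizable continuum model of acetonitrile is 2.7 kcal/mol higher than counted from the separated molecules. Keep basis-set superposition in mind: with a double-zeta basis, partners that sit close use each other's basis functions, so the complex and the saddle point both come out a few kcal/mol too low relative to the separated molecules.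

Where does the step lead? The calculation gives a reaction energy in electronic energy between the separate, relaxed molecules of the two sides at ωB97M-V/def2-TZVP//B3LYP-D3(BJ)/ma-def2-SVP (with p functions on hydrogen) in a conductor-like polarizable continuum model of acetonitrile that comes to -2.0 kcal/mol. The blind forecast of -4.0 kcal/mol for the reaction energy in electronic energy between the separate, relaxed molecules of the two sides at ωB97M-V/def2-TZVP//B3LYP-D3(BJ)/ma-def2-SVP (with p functions on hydrogen) in a conductor-like polarizable continuum model of acetonitrile lies 2.0 kcal/mol under the calculated value and counts as a hit. The path ends with a reaction energy in electronic energy between the minima at the two ends of the path at ωB97M-V/def2-TZVP//B3LYP-D3(BJ)/ma-def2-SVP (with p functions on hydrogen) in a conductor-like polarizable continuum model of acetonitrile that comes to -6.8 kcal/mol. The geometry functional shows a reaction energy in electronic energy between the minima at the two ends of the path at B3LYP-D3(BJ)/ma-def2-SVP (with p functions on hydrogen) in a conductor-like polarizable continuum model of acetonitrile that comes to -9.9 kcal/mol.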